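Which groups stand on the reacting atoms of `CN(C)[CH2:7][CH2:6][N+:3](C)(C)[O-:4]>>CN(C)[CH:7]=[CH2:6].C[N:3](C)[OH:4]`? C7 carries a dimethylamino group, H7 and one further hydrogen, and it is bonded to the methylene carbon C6. C6 carries N3, the positively charged nitrogen of an amine oxide, which bears two methyl groups and O4, the atom with the negative formal charge.

As drawn, from left to right, this step is a Cope elimination.

Which bonds change between the named atoms? H7-C7 breaks and H7-O4 forms. C6-N3 breaks too, and C7-C6 rises to a double bond.

What is new in the products? In the enamine `[CH2:6]=[CH:7]N(C)C`, C6 is a terminal methylene and C7 bears one hydrogen beside the dimethylamino group. In the neutral hydroxylamine `C[N:3](C)[OH:4]`, O4 bears the former H7 and N3 carries no formal charge.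

Electronic energies in the gas phase, barriers from the reactant at its lowest located minimum; both levels on geometries from B3LYP-D3(BJ)/def2-SVP. The barrier of this step: 20.1 kcal/mol at B3LYP-D3(BJ)/def2-SVP; 23.3 kcal/mol at B3LYP-D3(BJ)/def2-TZVP; the move, +3.2 kcal/mol. Over 58 steps of the class, computed alike, that change has a median of +2.9 kcal/mol; its middle eight tenths run from +1.7 kcal/mol to +3.7 kcal/mol: this step lies inside that span. For a next step computed alike expect the barrier at B3LYP-D3(BJ)/def2-TZVP within 1.2 kcal/mol of its barrier at B3LYP-D3(BJ)/def2-SVP plus the class's median: the sum lay that near in eight of ten or more of the steps counted. 3.2 kcal/mol is this step's miss with nothing added, 0.3 kcal/mol its miss with the median added (20.1 kcal/mol gives 23.0 kcal/mol, against 23.3 kcal/mol at B3LYP-D3(BJ)/def2-TZVP); the second is within the allowance. This step belongs to the 58 steps counted.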